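`CC(C)O[C:7](=[O:5])[CH:2]=[C:6]=[O:1].C1COC([CH:10]=[O:4])O1`

The bonds to make are O5-C10 and C6-O4, the bonds to give up are double ones, and all of them are read from this drawing: `CC(C)O[C:7](=[O:5])[CH:2]=[C:6]=[O:1].C1COC([CH:10]=[O:4])O1>>CC(C)O[C:7]1=[CH:2][C:6](=[O:1])[O:4][C@@H:10](C2OCCO2)[O:5]1`. As drawn, from left to right, this step is a [4+2] cycloaddition of an alpha-oxoketene with a carbonyl compound to a 1,3-dioxin-4-one.

On the left stand two molecules. One is an isopropyl ester whose acyl carbon C7 carries the carbonyl oxygen O5 and is joined to C2, a carbon with one hydrogen. C2 is double-bonded to the ketene carbon C6, and C6 has O1 as its oxygen. The other molecule is an aldehyde: C10 is double-bonded to O4 and bears one hydrogen and a dioxolane ring, attached through the ring carbon that lies between that ring's two oxygens.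

On the right stands one molecule, built on a new six-membered ring with the dioxolane ring hanging from it.

The ester carbonyl oxygen O5 bonds to the aldehyde carbon, and O5-C10 is a new bond. The aldehyde oxygen O4 bonds to the ketene carbon, and C6-O4 is a new bond. Nothing is cut outright. C10-O4 drops to a single bond, O5-C7 drops to a single bond, and C2-C6 drops to a single bond. C7-C2 rises to a double bond.

In the product, C7 has two oxygens, O5 and the isopropoxy oxygen. C6 is a carbonyl carbon bearing O1 and O4. C10 holds O4 and O5 beside its hydrogen and the dioxolane ring, and it is a stereocentre, drawn as one configuration.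

The geometries come from B3LYP-D3(BJ)/def2-SVP and stay the same at both levels; a reaction energy is the difference between the separate, relaxed molecules of the two sides; the comparison is of electronic energies in the gas phase. The reaction energy of this step is -18.3 kcal/mol at B3LYP/def2-SVP, -26.4 kcal/mol at B3LYP-D3(BJ)/def2-SVP, a shift of -8.1 kcal/mol. For this class (473 counted steps), the median shift is -6.1 kcal/mol, with eight of ten between -7.6 kcal/mol and -4.3 kcal/mol; among those counted, this step lies under that span. For a further step in this class, the estimate of the reaction energy at B3LYP-D3(BJ)/def2-SVP is the value at B3LYP/def2-SVP less 6.1 kcal/mol, with a margin of 1.8 kcal/mol, as far as that span reaches from the median; what the margin covers is the shift's spread among the counted steps, not the error of either level. On this step: -18.3 kcal/mol less 6.1 kcal/mol gives -24.4 kcal/mol; the calculation at B3LYP-D3(BJ)/def2-SVP has -26.4 kcal/mol; the difference, 2.0 kcal/mol, is outside the margin.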